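`CCOC(=O)[C:9]1=[N:6][C@@H:1](C)[CH2:4]1>>CCOC(=O)[C:9](/[N:6]=[CH:1]/C)=[CH2:4]`

`C[C@@H:1]1[CH2:4][C:9](c2c(F)c(F)c(F)c(F)c2F)=[N:6]1>>C/[CH:1]=[N:6]/[C:9](c1c(F)c(F)c(F)c(F)c1F)=[CH2:4]`

Each of the two reactions drawn here, read from left to right, is a four-electron ring opening of a 1-azetine.

The single change between the two structures is the group on C9: the ethoxycarbonyl member carries an ethyl ester group there, bonded through its carbonyl carbon, and the pentafluorophenyl member carries a benzene ring, bonded through one ring carbon, whose other five ring carbons each bear a fluorine atom. Each reactant is a four-membered ring of the atoms C9, N6, C1 and C4, with the carbon-nitrogen double bond C9-N6 inside the ring. C1 is a stereocentre bearing a methyl group and a hydrogen atom, and C4 is a ring methylene carbon linking C1 to C9. In each reaction the ring bond C4-C1 breaks, and no bond forms between atoms that were unbonded. C4-C9 rises to a double bond, N6-C1 rises to a double bond, and C9-N6 drops to a single bond. The changed group stands on C9, which is no end of the breaking bond; C9 is bonded directly to C4, one end of that bond. Each product is an open chain in which the double bonds C4-C9 and N6-C1 flank the single bond C9-N6. C4 is now a methylene end, and C1 is an imine carbon that keeps its methyl group and hydrogen atom and is no longer a stereocentre.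

The geometries come from the gas phase for both media; the numbers compared are electronic energies at B3LYP-D3(BJ)/def2-SVP; a barrier means, for both members, the height above the reactant at its lowest located minimum; gaps of 1.0 kcal/mol or less are left uncalled. In the gas phase, the ethoxycarbonyl member has a barrier of 30.8 kcal/mol and the pentafluorophenyl member one of 32.6 kcal/mol: the two lie 1.8 kcal/mol apart, and the ethoxycarbonyl member has the lower barrier. The ethoxycarbonyl member's barrier stands at 30.6 kcal/mol and the pentafluorophenyl member's at 32.7 kcal/mol in a conductor-like polarizable continuum model of toluene; the ethoxycarbonyl member's is the lower by 2.1 kcal/mol. From the gas phase to the conductor-like model of toluene the ethoxycarbonyl member's barrier moves by -0.2 kcal/mol and the pentafluorophenyl member's by +0.1 kcal/mol: the gap (the pentafluorophenyl member's barrier less the ethoxycarbonyl member's) goes from +1.8 kcal/mol to +2.1 kcal/mol and so moves by 0.3 kcal/mol. Over 399 counted pairs, made of 336 reactions of this class, a single barrier moves by a median of 0.2 kcal/mol, the gap of a pair by a median of 0.2 kcal/mol, signs left aside; eight of ten gaps stay within 0.5 kcal/mol; 266 of the pairs have a gap that is called in the gas phase: in the conductor-like model of toluene the order is kept in 256 of these, turned round in none and too close to call in 10; this pair is among those counted. If a further pair of this class is in question, take the gap in the gas phase as the estimate of the gap in the conductor-like model of toluene, usually to within 0.5 kcal/mol; a single barrier moves no further here than a gap: 0.2 kcal/mol in the median against 0.2 kcal/mol; what is counted is what the change of medium does to a pair's gap, not the error of the continuum model. The gap of this pair moves by 0.3 kcal/mol, which lies within the 0.5 kcal/mol that covers eight cases of ten; and the order stands: the lower barrier is the ethoxycarbonyl member's in the gas phase and in the conductor-like model of toluene.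

How often such an estimate holds was counted on some computed cases of the class; for further cases it may hold less often.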